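`c1ccc(-[c:9]2nc[cH:4][n:2][n:7]2)cc1.OC[C:1]#[CH:3]`

As drawn, a phenyl group sits on C9 of the six-membered ring of `c1ccc(-[c:9]2nc[cH:4][n:2][n:7]2)cc1`, and a hydrogen sits on C4, the ring carbon across from C9. That ring holds three nitrogens: N2 and N7, joined to each other, with N2 on C4 and N7 on C9, and a third, unlabelled nitrogen, also on C9. In `[CH:3]#[C:1]CO`, a hydroxymethyl group sits on C1 at one end of the triple bond, and a hydrogen sits on C3 at the other end. The step reads `c1ccc(-[c:9]2nc[cH:4][n:2][n:7]2)cc1.OC[C:1]#[CH:3]>>OC[c:1]1[c:9](-c2ccccc2)nc[cH:4][cH:3]1.[N:2]#[N:7]`.

The step drawn here, read from left to right, is a Diels-Alder reaction of a triazine or pyridazine with an alkyne in which dinitrogen leaves in the same kinetic step. From the saddle point the path followed at this level leads down to the aromatic ring and dinitrogen and passes the bicyclic adduct's geometry without stopping at a minimum.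

On the left stand this triazine and this terminal alkyne; on the right stand a pyridine, `OC[c:1]1[cH:3][cH:4]cn[c:9]1-c1ccccc1`, and dinitrogen, `[N:2]#[N:7]`. Of the two ways of pairing the alkyne ends with the ring carbons, the drawing joins C1 to C9 and C3 to C4. The new bonds on the product side are thus C9-C1 and C4-C3, both between carbons. The bonds that are gone are C9-N7 and N2-C4, both from the triazine ring. N7-N2, a ring bond on the left, is the triple bond of the dinitrogen on the right. The pyridine ring consists of four atoms from the triazine ring, namely C9, C4 and the unlabelled nitrogen and carbon between them, and the two alkyne carbons, with C1-C3 as a ring bond. In this ring, the phenyl-bearing C9 and the hydroxymethyl-bearing C1 are neighbours.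

A reaction energy here is the product side's energy less the reactant side's, taken between the separate, relaxed molecules of the two sides; throughout this class two molecules become two others; the level is B3LYP-D3(BJ)/def2-SVP in the gas phase, for geometries and harmonic frequencies too; 298.15 K, every species an ideal gas at 1 atm. The correction of this step is +4.7 kcal/mol: its reaction energy is -96.7 kcal/mol in electronic energy and -92.0 kcal/mol in free energy. Zero-point energy and thermal enthalpy give +1.6 kcal/mol of the correction, the entropy term +3.1 kcal/mol. Over all 2,071 computed steps in which two molecules become two others, whatever their class, none larger than 23 non-hydrogen atoms, the correction has a median of +1.9 kcal/mol, and four in five lie between +0.1 kcal/mol and +3.7 kcal/mol; for a step whose class is not counted, that gives: electronic reaction energy plus 1.9 kcal/mol, margin 1.8 kcal/mol. A step run backwards has the opposite correction, though, so that estimate holds only for steps like those counted. +3.9 kcal/mol is the median correction of 156 counted steps of this one class; four in five of them lie from +2.1 kcal/mol to +4.9 kcal/mol; the step told here stands inside that range. The reaction energy in free energy of a further step of this class is estimated by its electronic reaction energy plus 3.9 kcal/mol, the margin being 1.8 kcal/mol (how far that range reaches from its median); such a margin covers the correction alone and says nothing of how accurate either reaction energy is. Here the rule by the count of molecules yields -94.8 kcal/mol and the calculation -92.0 kcal/mol: a gap of 2.8 kcal/mol, outside that rule's margin of 1.8 kcal/mol. The class's rule on this step: -96.7 kcal/mol plus 3.9 kcal/mol gives -92.8 kcal/mol, 0.8 kcal/mol from the computed -92.0 kcal/mol, inside the class's margin of 1.8 kcal/mol; on this step the class's rule is the closer of the two.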